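Which bonds change, and between which atoms, in the step `CCC[C:6](=[O:7])[CH:4]=[C:1]=[O:3].C[C:8]#[CH:5]>>CCC[c:6]1[o:7][c:8](C)[cH:5][c:1](=[O:3])[cH:4]1`?

No bond has to be broken outright, and two have to be made, O7-C8 and C1-C5. Each of the two joins one molecule to the other. The step drawn here, read from left to right, is a [4+2] cycloaddition of an alpha-oxoketene with an alkyne to a 4H-pyran-4-one.

The oxoketene is an open chain. A propyl group stands on C6, which carries the ketone oxygen O7 and is joined to C4, a carbon with one hydrogen. C4 is double-bonded to C1, and C1 is double-bonded to O3, which completes the ketene unit. The alkyne is propyne: C8 bears the methyl group, C5 bears a hydrogen, and a triple bond joins them. The product is a neutral ring of six atoms, in the order O7, C8, C5, C1, C4 and C6, with O7 as its one ring oxygen. O7-C8 links that oxygen to the methyl-bearing carbon, and C1-C5 links the central ketene carbon to the hydrogen-bearing carbon. C6-O7 drops to a single bond, C6-C4 rises to a double bond, C4-C1 drops to a single bond, and C8-C5 drops to a double bond. In the product, O3 is the carbonyl oxygen on the ring carbon C1.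

The energies are electronic, in the gas phase; one set of geometries, optimised at B3LYP-D3(BJ)/def2-SVP, serves both levels; by reaction energy is meant the difference between the separate, relaxed molecules of the two sides. This step's reaction energy reads -58.2 kcal/mol at B3LYP/def2-SVP and -64.3 kcal/mol at B3LYP-D3(BJ)/def2-SVP, a shift of -6.1 kcal/mol. Within the class, over 277 counted steps, the median shift is -6.0 kcal/mol and eight of ten fall between -7.2 kcal/mol and -4.8 kcal/mol; this step is among those counted and lies inside that span. On a further step of the class, its reaction energy at B3LYP/def2-SVP less 6.0 kcal/mol stands for the one at B3LYP-D3(BJ)/def2-SVP, give or take 1.2 kcal/mol, that span's farthest reach from its median; it is the shift's spread that the margin measures: how near either level comes to the true value is another matter. Applied to this step, the rule turns -58.2 kcal/mol into -64.2 kcal/mol (less 6.0 kcal/mol); at B3LYP-D3(BJ)/def2-SVP the calculation gives -64.3 kcal/mol, 0.1 kcal/mol away, inside the margin.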